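At the reactant end of the path stands the allylic imidate `FC(F)[C@@H:6]([CH:1]=[CH2:4])[O:7][C:2](C(F)(F)F)=[NH:3]`. Its reacting atoms make up a chain of six: N3, C2, O7, C6, C1, C4. N3 carries one hydrogen and is joined to C2 by a double bond. C2 also bears the trifluoromethyl group and a single bond to O7. O7 is bonded to the stereocentre C6, which holds one hydrogen and the difluoromethyl group. C6 is joined to C1, and C1 is joined by a double bond to the terminal methylene carbon C4. The two ends of this chain, N3 and C4, share no bond in the reactant.

The other end of the path is the amide `FC(F)/[CH:6]=[CH:1]/[CH2:4][NH:3][C:2](C(F)(F)F)=[O:7]`. There, N3-C4 is a new bond and O7-C6 is lost. C2-O7 rises to a double bond, and C6-C1 rises to a double bond. N3-C2 drops to a single bond, and C1-C4 drops to a single bond. One bond thus forms, one breaks and four change their order. N3 keeps its hydrogen, C2 keeps the trifluoromethyl group, and C6 keeps the difluoromethyl group but is now a carbon of the double bond and no stereocentre.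

The step drawn here, read from left to right, is a [3,3]-sigmatropic rearrangement of an allylic imidate to an amide (the Overman type).

The structures leave several matters open. Where along the path does the transition state lie? How high does it stand above the reactant end? Does an intermediate lie on the way? At what places on the path are N3-C4 and O7-C6 each half changed?

For the numbers that answer these questions, energies are given in electronic energy at B3LYP-D3(BJ)/def2-SVP in the gas phase, unless something else is named, and a barrier is counted from the minimum at the reactant end of the path. As for the bonds, by bond order is meant the Wiberg bond order in the IAO basis, by charge the IAO charge.

The places to look at in the molecule are the gap between N3 and C4 and the bond between O7 and C6. 3% into the stretch of the path in which the bonds change, the electronic energy at B3LYP-D3(BJ)/def2-SVP in the gas phase stands at 17.5 kcal/mol above the minimum at the reactant end of the path; N3-C4 is 2.51 Å long (bond order 0.05), O7-C6 is 1.52 Å long (0.82).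

Attention turns next to the top of the energy profile. The transition state comes at 42% of the stretch of the path in which the bonds change. Judged by how far the bond changes have come, the transition state is central. The calculation gives a 30.0 kcal/mol barrier in electronic energy above the minimum at the reactant end of the path at B3LYP-D3(BJ)/def2-SVP in the gas phase, alongside a 35.2 kcal/mol barrier in electronic energy above the minimum at the reactant end of the path at ωB97M-V/def2-TZVP//B3LYP-D3(BJ)/def2-SVP in the gas phase. As for an intermediate, the path has a single stage.

Now each of the two bonds on its own. O7-C6 is half changed at 39% of the stretch of the path in which the bonds change. N3-C4 is half changed at 55% of that stretch.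

Beyond the transition state, the same two pairs of atoms are the ones to look at once more, N3 with C4 and O7 with C6. 49% into the stretch of the path in which the bonds change, the electronic energy at B3LYP-D3(BJ)/def2-SVP in the gas phase stands at 29.5 kcal/mol above the minimum at the reactant end of the path; N3-C4 is 2.10 Å long (bond order 0.40), O7-C6 is 1.98 Å long (0.32). The point at 49% of that stretch is not the path's end: its energy stands 48.6 kcal/mol above the minimum at the product end of the path. The step has a reaction energy in electronic energy between the minima at the two ends of the path at B3LYP-D3(BJ)/def2-SVP in the gas phase that comes to -19.1 kcal/mol.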